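`C/[CH:9]=[CH:4]/[CH:7]=[CH2:3].C=C[CH:2]=[O:1]>>C=C[C@@H:2]1[C@H:9](C)[CH:4]=[CH:7][CH2:3][O:1]1`

`CC(=O)/[CH:9]=[CH:4]/[CH:7]=[CH2:3].C=C[CH:2]=[O:1]>>C=C[C@@H:2]1[C@H:9](C(C)=O)[CH:4]=[CH:7][CH2:3][O:1]1`

As drawn, from left to right, either reaction is a hetero-Diels-Alder reaction of a diene with a heterodienophile.

Same in the methyl member and the acetyl member: the partner is acrolein, with its aldehyde carbon C2, its oxygen O1 and a vinyl group on C2. The diene chain has the same four carbons in both, running C9, C4, C7, C3, with C3 as a bare methylene end. Two new bonds form, C9-C2 and C3-O1, and no bond breaks outright. C9-C4, C7-C3 and C2-O1 each drop to a single bond, and C4-C7 rises to a double bond. The one group that changes sits on C9: a methyl group in the methyl member, an acetyl group in the acetyl member, attached through its carbonyl carbon. C9 is a diene terminus and receives one of the new bonds, so the group stands directly on a reacting atom. Each product is a six-membered ring of O1, C2, C9, C4, C7 and C3, with one oxygen and one ring double bond. The groups on C2 and C9 stay outside that ring as substituents.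

The barriers are given in electronic energy, in the gas phase; no lower barrier is named where the two lie within 1.0 kcal/mol; one set of geometries, from B3LYP-D3(BJ)/def2-SVP, serves both levels; a barrier means, for both members, the height above the separated molecules.

At M06-2X/def2-TZVP the calculation gives 26.3 kcal/mol for the methyl member and 24.5 kcal/mol for the acetyl member; between the two lies a gap of 1.8 kcal/mol, the acetyl member being the lower.

The methyl member comes to a barrier of 27.4 kcal/mol at ωB97M-V/def2-TZVP, the acetyl member to one of 25.9 kcal/mol, a gap of 1.5 kcal/mol with the acetyl member as the lower.

From M06-2X/def2-TZVP to ωB97M-V/def2-TZVP the methyl member's barrier moves by +1.1 kcal/mol and the acetyl member's by +1.4 kcal/mol: the gap (the acetyl member's barrier less the methyl member's) goes from -1.8 kcal/mol to -1.5 kcal/mol and so moves by 0.3 kcal/mol.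

Among 527 counted pairs that 530 reactions of the class form, a single barrier moves by a median of 0.5 kcal/mol, the gap of a pair by a median of 0.2 kcal/mol, signs left aside; eight of ten gaps stay within 0.4 kcal/mol; among the 379 pairs with a called gap at M06-2X/def2-TZVP the order is the same at ωB97M-V/def2-TZVP for 361, the other way round for none and too close to call for 18; this pair is one of those counted.

Where a further pair of the class comes in, the gap at ωB97M-V/def2-TZVP is estimated as the gap at M06-2X/def2-TZVP, plus or minus 0.4 kcal/mol in eight cases of ten; a single barrier is another matter: its median move, 0.5 kcal/mol, is at least twice the gap's, 0.2 kcal/mol; none of these numbers says how accurate either level is.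

This pair's gap moves by 0.3 kcal/mol, within the allowance of 0.4 kcal/mol; the acetyl member has the lower barrier at M06-2X/def2-TZVP and at ωB97M-V/def2-TZVP alike: the order holds.

How often such an estimate holds was counted on some computed cases of the class; for further cases it may hold less often.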